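The question is what happens along the path of `FC(F)[CH2:1][OH:5].FC(F)(F)[C:2](c1ccccn1)=[O:9]>>FC(F)[CH:1]=[O:5].FC(F)(F)[C@@H:2](c1ccccn1)[OH:9]`, and how high its barrier stands.

On the alcohol side, C1 carries a difluoromethyl group, the hydrogen H1 and the oxygen O5, and O5 carries H5. On the ketone side, C2 carries a trifluoromethyl group, a pyridyl ring and the doubly bonded oxygen O9. Two bonds form, H1-C2 and H5-O9, and two break, H1-C1 and O5-H5. C1-O5 rises to a double bond and C2-O9 drops to a single bond. As drawn, from left to right, this step is an uncatalysed transfer of two hydrogens from an alcohol to a carbonyl group.

From the structures, the trifluoromethyl group and the pyridyl ring should make C2 readier to take up a hydride. The difluoromethyl group should make C1 a poorer hydride source. The forecaster judged the pull on C2 the stronger effect and expected a barrier below that of a plain alcohol with a plain ketone. The forecaster reasoned that moving a hydride between two carbons would still be costly. The forecaster expected H5 to have a short way to go to O9 and H1 to have far to travel between the carbons. It concluded that O5-H5 would change before H1-C2. It expected a distinct second phase in which the hydride would complete its migration, and it reasoned that the path would run in two stages. Finally the forecaster judged that the transition state would be central.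

The calculation now takes over. Unless something else is named, an energy here is an electronic energy at B3LYP-D3(BJ)/def2-SVP in the gas phase and a barrier is counted from the complex of the two partners. By bond order is meant the Wiberg bond order in the IAO basis.

The atoms to watch on the way up are H1 and H5. Once 25% of the stretch of the path in which the bonds change lies behind, the electronic energy at B3LYP-D3(BJ)/def2-SVP in the gas phase has come to 17.1 kcal/mol above the complex of the two partners; H1-C2 measures 1.74 Å (bond order 0.09), H5-O9 measures 1.51 Å (0.15), H1-C1 measures 1.11 Å (0.83), O5-H5 measures 0.98 Å (0.72).

Where does the transition state lie? The transition state comes at 51% of the stretch of the path in which the bonds change. The blind forecast that the transition state would be central holds: the four forming and breaking bonds have made 52% of their change in bond order at the transition state, on average: by that measure (under 40% early, over 60% late) it is central; where it lies on the way, in per cent of the stretch, is another measure.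

Now the height of that saddle point. The calculation gives a 38.1 kcal/mol barrier at ωB97M-V/def2-TZVP//B3LYP-D3(BJ)/def2-SVP in the gas phase, in electronic energy, above the complex of the two partners. The path's own profile tops out at a 31.9 kcal/mol barrier at B3LYP-D3(BJ)/def2-SVP in the gas phase, in electronic energy, above the complex of the two partners. The blind forecast of 33.0 kcal/mol for the barrier in electronic energy above the complex of the two partners at B3LYP-D3(BJ)/def2-SVP in the gas phase was 1.1 kcal/mol too high, which counts as a hit.

Do the bonds change together or one after the other? Along the path H5-O9 and H1-C2 change together. The blind forecast that O5-H5 would change before H1-C2 along the path stays open: the calculation does not settle it.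

Now the shape of the path. The forecast that the path would run in two stages does not hold: the path has a single stage.

The next atoms to look at are C1 and O5. Once 77% of the stretch of the path in which the bonds change lies behind, the electronic energy at B3LYP-D3(BJ)/def2-SVP in the gas phase has come to 21.7 kcal/mol above the complex of the two partners; H1-C2 measures 1.12 Å (bond order 0.78), H5-O9 measures 0.99 Å (0.74), H1-C1 measures 1.67 Å (0.12), O5-H5 measures 1.59 Å (0.12). At 77% of that stretch the path is not yet at its end: the energy there lies 15.4 kcal/mol above the minimum at the product end of the path. The calculation gives a 6.3 kcal/mol reaction energy at B3LYP-D3(BJ)/def2-SVP in the gas phase, in electronic energy, between the minima at the two ends of the path.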